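A student asks: what actually changes when this open-chain molecule closes its ring?

Let me sharpen that into one question: how far has the new carbon-carbon bond come by the time the molecule reaches its saddle point? We begin with the drawing, `C/[CH:8]=[CH:5]/[N-:9][N+:2]#[C:6]C(F)(F)F>>C[C@H:8]1[CH:5]=[N:9][N:2]=[C:6]1C(F)(F)F`.

Read the left side along the chain. C8 carries a methyl group and is double-bonded to C5. C5 is joined to N9, which bears the negative formal charge. N9 is joined to N2, which bears the positive formal charge, and N2 is triple-bonded to C6, which carries the trifluoromethyl group. On the right side, the two ends of that chain are joined. The product holds a five-membered ring, and neither formal charge remains.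

The step drawn here, read from left to right, is a 1,5-electrocyclisation of an N-vinyl nitrile imine.

The one bond that forms is C6-C8, and no bond breaks. Along the chain, C5-C8 drops to a single bond, N9-C5 rises to a double bond and N2-C6 drops from a triple to a double bond. Both ends of the new bond bear a substituent, the methyl group at one end and the trifluoromethyl group at the other.

That leaves several open questions. How long is the new bond at the saddle point? Has the shift along the chain begun there? Where does the charge go? How high is the climb, and where does the step end?

One convention comes in here: charges are IAO charges and bond orders are Wiberg bond orders in the IAO basis, at B3LYP-D3(BJ)/def2-SVP.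

The calculation places C6-C8 at 2.43 Å at the transition state, against C6-C8 at 1.50 Å at the product end of the path. In bond order, the saddle point has C6-C8 with a bond order of 0.31 at the transition state, and the chain beside it has N9-C5 with a bond order of 1.34, C5-C8 with a bond order of 1.53 and N9-N2 with a bond order of 1.40. That answers the sharpened question: C6-C8 has covered 25% of the way to its product bond order. The saddle point is early, and the path runs in one stage.

Now the two ends of the new bond. At the trifluoromethyl end, the calculation sets a charge of -0.12 e on C6 at the reactant end of the path beside a charge of -0.06 e on C6 at the transition state. At the methyl end, the same comparison sets a charge of -0.14 e on C8 at the reactant end of the path beside a charge of -0.14 e on C8 at the transition state.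

Now for the energy. Energies are given in electronic energy at PBE0-D3(BJ)/def2-SVP//B3LYP-D3(BJ)/def2-SVP in the gas phase and a barrier is counted from the reactant at its lowest located minimum, unless something else is named. The climb to the saddle point comes out as a 17.3 kcal/mol barrier at PBE0-D3(BJ)/def2-SVP//B3LYP-D3(BJ)/def2-SVP in the gas phase, in electronic energy, above the reactant at its lowest located minimum. The step ends with a -43.9 kcal/mol reaction energy at PBE0-D3(BJ)/def2-SVP//B3LYP-D3(BJ)/def2-SVP in the gas phase, in electronic energy, between the reactant and the product, each at its lowest located minimum. PBE0-D3(BJ)/def2-SVP puts this step's reaction energy too high: on the same geometries ωB97M-V/def2-TZVP gives -51.2 kcal/mol.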